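`C[B:1](C)[O:2][CH:4]=[CH2:3].COC(=O)OC[CH:6]=[O:5]`

The ring to watch holds six atoms: B1, O2, C4, C3, C6 and O5. What has to happen among them can be read from the reaction as drawn, `C[B:1](C)[O:2][CH:4]=[CH2:3].COC(=O)OC[CH:6]=[O:5]>>COC(=O)OC[C@H:6]([CH2:3][CH:4]=[O:2])[O:5][B:1](C)C`. As drawn, from left to right, this step is an aldol addition of a boron enolate to an aldehyde over a ring of six in which boron passes from the enolate's oxygen to the aldehyde's. Partner A is `[CH2:3]=[CH:4][O:2][B:1](C)C`, which bears B1, O2, C3 and C4, and partner B is `COC(=O)OC[CH:6]=[O:5]`, which bears O5 and C6.

A sceptic begins with the bookkeeping. The bonds C3-C6 and B1-O5 form, and O2-B1 breaks. In the drawing, C3-C4 drops to a single bond, C4-O2 rises to a double bond, and O5-C6 drops to a single bond. B1 carries two methyl groups on both sides of the arrow. C3 is a methylene end. C6 bears a hydrogen and a methylene group, whose oxygen carries the methoxycarbonyl group. None of this tells us how the changes are shared out along the path. Do the three bonds move at one pace? Which new bond comes further by the saddle point? Which partner gives up electrons? What does the bending of each partner cost?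

Start with geometry, the plainest thing to ask for. The ring at the transition state is a chair, and the optimised structure has lengths of 2.50 Å for C3-C6 and 1.68 Å for B1-O5 and 1.49 Å for O2-B1 at the transition state. For scale, the ends of the path have O2-B1 measuring 1.38 Å at the reactant end of the path, C3-C6 measuring 1.53 Å at the product end of the path and B1-O5 measuring 1.37 Å.

Distances still need a measure of bonding beside them. The bond orders are of Wiberg's kind, in the IAO basis and the charges are IAO charges, at B3LYP-D3(BJ)/def2-SVP. How far have the two new bonds come? C3-C6 has made 18% of its change in bond order at the transition state, and B1-O5 has made 45% of its change in bond order. At the transition state, C3-C6 is less advanced than B1-O5. And the bond that has to break? O2-B1 has made 27% of its change in bond order at the transition state. Where, then, does the saddle point lie between reactant and product? On average the three forming and breaking bonds stand at 30% of their change in bond order. This is an early transition state. What motion carries the system across? The structure has a single imaginary frequency of 128i cm-1, and of the stretching of the three forming and breaking bonds in the imaginary mode, C3-C6 makes up 83%.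

Now the electrons, which can be followed by counting charge on each partner. Partner B has given up 0.15 e of charge at the transition state, and partner A has taken up 0.15 e of charge at the transition state. On O5 itself the calculation has -0.37 e on O5 at the reactant end of the path and then -0.29 e on O5 at the transition state.

Energies come next, and they need a stated convention: the level is ωB97M-V/def2-TZVP//B3LYP-D3(BJ)/def2-SVP in the gas phase, the energies are given in free energy (low modes after Grimme, 1 atm) and a barrier is counted from the separated molecules, unless something else is named. What does the bending cost each partner? The electronic distortion energy of partner B at B3LYP-D3(BJ)/def2-SVP in the gas phase, 5.0 kcal/mol, is smaller than that of partner A, 26.7 kcal/mol. What do the bent partners get back from each other? The calculation has an electronic interaction energy of -31.8 kcal/mol between the two distorted partners at the transition state at B3LYP-D3(BJ)/def2-SVP in the gas phase.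

How high is the step, then? The calculation puts it at a 21.3 kcal/mol barrier in free energy (low modes after Grimme, 1 atm) above the separated molecules at ωB97M-V/def2-TZVP//B3LYP-D3(BJ)/def2-SVP in the gas phase. And where does it end? In the calculation the step ends with a reaction energy that comes to -13.1 kcal/mol in free energy (low modes after Grimme, 1 atm) between the separate, relaxed molecules of the two sides at ωB97M-V/def2-TZVP//B3LYP-D3(BJ)/def2-SVP in the gas phase.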